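I start with the ring in which the bonds change, and I read it from the reaction as drawn: `c1coc(/[CH:3]=[CH:1]/[CH:9]=[CH2:4])c1.CC(=O)OC[CH:6]=[O:8]>>CC(=O)OC[C@@H:6]1[CH2:4][CH:9]=[CH:1][C@@H:3](c2ccco2)[O:8]1`. At the saddle point the reacting atoms form a ring of six: C3, C1, C9, C4, C6 and O8. I call this saddle point exo, with acetoxymethyl as the reference group. Now I walk round the ring. C4 is the methylene end of the chain. C3 is the chain carbon that carries the furan ring. C6 is the aldehyde carbon, and O8 is its oxygen. C4-C6 is a new bond. C3-O8 is a new bond. That makes two bonds that form. C9-C1 rises to a double bond. C4-C9 drops to a single bond. C1-C3 drops to a single bond. C6-O8 drops to a single bond.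

As drawn, from left to right, this step is a hetero-Diels-Alder reaction of a diene with a heterodienophile.

Next I fix the structures. The saddle point and the minima on both sides were optimised at B3LYP-D3(BJ)/def2-SVP. Every other level is a single point on those geometries. I have three questions now. How high is the barrier at each level? What reaction energy does each level give? How far does each barrier lie from the one at the geometry's own level?

Unless something else is named, an energy here is an electronic energy at B3LYP-D3(BJ)/def2-SVP in the gas phase and a barrier is counted from the separated molecules. I begin with a 15.4 kcal/mol barrier at B3LYP-D3(BJ)/def2-SVP in the gas phase, in electronic energy, above the separated molecules. Next in line, the same structures carry a 20.7 kcal/mol barrier at B3LYP-D3(BJ)/def2-TZVP//B3LYP-D3(BJ)/def2-SVP in the gas phase, in electronic energy, above the separated molecules. A second functional gives a 21.4 kcal/mol barrier at ωB97X-D/6-311+G(d,p)//B3LYP-D3(BJ)/def2-SVP in the gas phase, in electronic energy, above the separated molecules. Its other basis set gives a 23.4 kcal/mol barrier at ωB97X-D/def2-TZVP//B3LYP-D3(BJ)/def2-SVP in the gas phase, in electronic energy, above the separated molecules.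

Now I turn to the two ends of the step, in the same order of levels. I begin with a -21.8 kcal/mol reaction energy at B3LYP-D3(BJ)/def2-SVP in the gas phase, in electronic energy, between the separate, relaxed molecules of the two sides. Next I have a -15.4 kcal/mol reaction energy at B3LYP-D3(BJ)/def2-TZVP//B3LYP-D3(BJ)/def2-SVP in the gas phase, in electronic energy, between the separate, relaxed molecules of the two sides. The second functional gives a -24.9 kcal/mol reaction energy at ωB97X-D/6-311+G(d,p)//B3LYP-D3(BJ)/def2-SVP in the gas phase, in electronic energy, between the separate, relaxed molecules of the two sides. Its other basis set gives a -23.6 kcal/mol reaction energy at ωB97X-D/def2-TZVP//B3LYP-D3(BJ)/def2-SVP in the gas phase, in electronic energy, between the separate, relaxed molecules of the two sides.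

That leaves the third question. I set each barrier against the geometry's own level and keep my order.

From B3LYP-D3(BJ)/def2-SVP to B3LYP-D3(BJ)/def2-TZVP//B3LYP-D3(BJ)/def2-SVP the barrier, counted from the separated molecules, rises by 5.3 kcal/mol; both barriers are in electronic energy in the gas phase. Next, from B3LYP-D3(BJ)/def2-SVP to ωB97X-D/6-311+G(d,p)//B3LYP-D3(BJ)/def2-SVP the barrier, counted from the separated molecules, rises by 6.0 kcal/mol; both barriers are in electronic energy in the gas phase. And at the end of my order, from B3LYP-D3(BJ)/def2-SVP to ωB97X-D/def2-TZVP//B3LYP-D3(BJ)/def2-SVP the barrier, counted from the separated molecules, rises by 8.0 kcal/mol; both barriers are in electronic energy in the gas phase.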